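Here is a bicyclic molecule with a methyl ester group and a pyridine ring on neighbouring carbons, and here is what the step makes of it: `COC(=O)[C:8]1=[C:2](c2ccncc2)[C@@H:7]2O[C@H:4]1[CH:6]=[CH:9]2>>COC(=O)[c:8]1[c:2](-c2ccncc2)[cH:7]o[cH:4]1.[CH:9]#[CH:6]`. What sits on the reacting atoms? C8 bears the ester group through its carbonyl carbon. C2, its partner in the double bond, bears the pyridine ring, joined through the ring carbon opposite the nitrogen. C7 and C4 are the two bridgeheads: each has one hydrogen and is bonded to the bridging oxygen, with C7 next to C2 and C4 next to C8. C6 and C9 carry one hydrogen each and nothing else, and they share the second carbon-carbon double bond of the skeleton.

How many rings can you count? Walk round C8, C2, C7, C9, C6 and C4 and you have a six-membered carbon ring. Walk from the oxygen through C7, C2, C8 and C4 and you have a five-membered ring, and that is the ring to keep your eye on. Now turn to the right side of the arrow. The five-membered ring is still there, as a furan with the ester group and the pyridine ring on neighbouring carbons, and beside it stands acetylene, `[CH:9]#[CH:6]`. Where did that acetylene come from? You can trace it to C6 and C9, which have left the skeleton. Two carbon-carbon bonds must therefore go: C7-C9 breaks and C4-C6 breaks. What must the atoms left behind do? In the furan as drawn, C7-C2 and C8-C4 are double bonds, and C2-C8 is a single bond. So the step is a cycloaddition run in reverse, with the oxygen-bridged ring giving up its two-carbon bridge. How high is the pass between the two sides?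

Energies are electronic, at B3LYP-D3(BJ)/def2-SVP; the barrier is counted from the minimum at the reactant end of the path; each number in a solvent rests on single points at the gas-phase geometries and is set against the gas phase; 0.5 kcal/mol or less counts as about the same. The calculation gives the step a barrier of 37.5 kcal/mol in the gas phase. Acetonitrile leaves the barrier unchanged to the tenth of a kcal/mol in the conductor-like model and raises it by 1.2 kcal/mol in SMD: the first counts as about the same as in the gas phase. Toluene leaves the barrier unchanged to the tenth of a kcal/mol in the conductor-like model and raises it by 1.5 kcal/mol in SMD: the first counts as about the same as in the gas phase. Acetonitrile and toluene leave the barrier about where the other does, 0.0 kcal/mol apart, both in the conductor-like model. The charges are IAO charges. The labelled atoms are the carbons C2, C4, C6, C7, C8 and C9 as drawn: at them C7-C9 and C4-C6 break, C7-C2 and C8-C4 gain double-bond character, C6-C9 gains triple-bond character and C2-C8 drops to a single bond. The labelled atoms bear about as much charge, whatever its sign, at the transition state as at the reactant end of the path. In every 100 steps computed alike whose labelled atoms bear about as much charge, signs aside, at the transition state, acetonitrile in the conductor-like model lowers the barrier in 47, raises it in 18 and leaves it about the same in 35: this step belongs to the 35 with about the same barrier; in SMD acetonitrile raises this step's barrier.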